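Which bonds change when this substituted pyrone meets propyne, and what barrier does the step have?

Let us take the reaction as drawn: `O=c1o[c:7](C(F)(F)F)[cH:5][cH:8][cH:1]1.C[C:6]#[CH:3]>>C[C:6]1=[CH:3][C@H:1]2C(=O)O[C@:7]1(C(F)(F)F)[CH:5]=[CH:8]2`. As drawn, from left to right, this step is a Diels-Alder reaction of a 2-pyrone with an alkyne.

Start with the groups at the reacting atoms. The ring of `O=c1[cH:1][cH:8][cH:5][c:7](C(F)(F)F)o1` has six atoms, among them one oxygen and a carbonyl carbon bonded to that oxygen. C7 stands next to the ring oxygen and carries the trifluoromethyl group. C1 stands next to the carbonyl carbon and carries one hydrogen. Between them lie C5, bonded to C7, and C8, bonded to C1, each with one hydrogen. In the alkyne `[CH:3]#[C:6]C`, C6 carries the methyl group and C3 carries one hydrogen.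

Two bonds form. C1-C3 forms between two carbons that each carry a hydrogen, and C7-C6 forms between the carbon with the trifluoromethyl group and the carbon with the methyl group. In the old ring, C5-C7 and C1-C8 each drops to a single bond, and C8-C5 rises to a double bond. C3-C6, a triple bond in the alkyne, is a double bond in the product `C[C:6]1=[CH:3][C@@H:1]2[CH:8]=[CH:5][C@@:7]1(C(F)(F)F)OC2=O`. There the carbonyl carbon and the oxygen bonded to it form a two-atom bridge between C1 and C7.

The geometries are those optimised in the gas phase, and a solvent model enters by single-point energies on them; as its zero a barrier has the separated molecules; one level serves throughout, B3LYP-D3(BJ)/def2-SVP, and the energies are electronic. This step's barrier stands at 19.3 kcal/mol in the gas phase and at 20.3 kcal/mol in a conductor-like polarizable continuum model of toluene, and the shift is +1.0 kcal/mol. With 389 steps of this class counted, eight of ten shifts lie from +0.3 kcal/mol to +1.2 kcal/mol, around a median of +0.7 kcal/mol; this step, itself counted, lies within that span. For a further step that belongs to this class, to get the barrier in the conductor-like model of toluene, add 0.7 kcal/mol to the one in the gas phase, plus or minus 0.5 kcal/mol, the farthest that the span runs from its median; what the margin covers is the shift's spread among the counted steps, not a model's error; the margin of this class is larger than half of its median shift (0.5 kcal/mol against 0.7 kcal/mol): in eight of ten counted steps the barrier shifts the same way, by +0.3 kcal/mol at one end and +1.2 kcal/mol at the other. Carried out on this step, the rule gives 19.3 kcal/mol plus 0.7 kcal/mol, that is 20.0 kcal/mol; in the conductor-like model of toluene the calculation finds 20.3 kcal/mol, and that leaves 0.3 kcal/mol, inside the margin; had nothing been added, 1.0 kcal/mol would lie between the two.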